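In the reaction `Fc1cc[n:7][c:4]([N:1]=[N+:8]=[N-:3])c1>>Fc1cc[n:7]2[n:3][n:8][n:1][c:4]2c1`, an azido group sits on C4 of a pyridine ring, and the ring nitrogen N7 is a direct neighbour of C4. The step drawn here, read from left to right, is an azide-tetrazole ring closure. In the reactant, C4 carries the azido group through N1, and the chain runs from N1 through N8 to the terminal N3, which is bonded to N8 alone. As drawn, a double bond joins N1 to N8 and another joins N8 to N3; N8 bears a formal positive charge and N3 a formal negative charge. N7 has two neighbours, C4 and a ring carbon bearing hydrogen, and it carries no substituent. On its other side, C4 is bonded to a ring carbon bearing hydrogen, and the next atom along the ring is the carbon that bears the fluorine. From N7, that same carbon is reached through two ring carbons in the other direction. The fluorine atom is attached away from the atoms whose bonds change. The chain end N3 and the ring atom N7 are the pair that become bonded: N7-N3 forms. In the same step, C4-N1 gains double-bond character, and no bond breaks in the drawn structures. The product `Fc1cc[n:7]2[n:3][n:8][n:1][c:4]2c1` has a new five-membered ring, made of four nitrogens and one carbon, fused to the six-membered ring. N7 now bears N3 beside its two ring neighbours, and the formal charges of the azido group are gone. On geometries from B3LYP-D3(BJ)/def2-SVP throughout: electronic energies in the gas phase, with barriers from the reactant at its lowest located minimum. This step's barrier reads 21.1 kcal/mol at B3LYP-D3(BJ)/def2-SVP and 20.9 kcal/mol at B3LYP-D3(BJ)/def2-TZVP, a move by -0.2 kcal/mol. The class's own record, 355 steps computed alike: a median move of -0.1 kcal/mol, eight of ten from -0.5 kcal/mol to +0.7 kcal/mol: this step lies inside that span. The class's median move, -0.1 kcal/mol, is small: what counts on a next step of this class computed alike is the allowance: the barrier at B3LYP-D3(BJ)/def2-SVP with the median added came within 0.8 kcal/mol of the barrier at B3LYP-D3(BJ)/def2-TZVP in eight of ten or more of these steps. For this step too the sum came within the allowance: 21.0 kcal/mol, 0.1 kcal/mol from its barrier at B3LYP-D3(BJ)/def2-TZVP.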